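`C[C:3](=[O:8])[O:1][C@H:6]1CC[CH2:5]1`

An acetoxy group sits on C6 of a four-membered carbon ring, and the neighbouring ring carbon C5 carries H5: `C[C:3](=[O:8])[O:1][C@H:6]1CC[CH2:5]1>>C[C:3]([OH:8])=[O:1].C1C[CH:5]=[CH:6]1`. The step drawn here, read from left to right, is an ester pyrolysis (syn elimination of an acid from a carboxylic or carbonic ester). On the left stands cyclobutyl acetate, `C[C:3](=[O:8])[O:1][CH:6]1CC[CH2:5]1`, an ester whose carbonyl carbon C3 carries a methyl group, the double-bonded oxygen O8, and O1, the oxygen that links it to C6. On the right stand two molecules: acetic acid, `C[C:3](=[O:1])[OH:8]`, and cyclobutene, `[CH:5]1=[CH:6]CC1`. H5 passes from C5 to O8: H5-O8 forms and H5-C5 breaks. C6-O1 breaks as well. C5-C6 rises to a double bond. In the acid, O1-C3 rises to a double bond and C3-O8 drops to a single bond. Besides H5, C5 bears one hydrogen; C6 also bears one hydrogen, and each of the two is bonded to a ring methylene group. The energies are electronic, in the gas phase; reaction energies are differences between the separate, relaxed molecules of the two sides; both levels are run on one set of geometries, from B3LYP-D3(BJ)/def2-SVP. For this step the calculation gives a reaction energy of 26.3 kcal/mol at B3LYP-D3(BJ)/def2-SVP and of 21.9 kcal/mol at B3LYP-D3(BJ)/def2-TZVP: a shift of -4.4 kcal/mol. For this class (220 counted steps), the shift has a median of -5.3 kcal/mol, eight of ten from -6.3 kcal/mol to -4.7 kcal/mol; this step is among those counted and lies over that span. With a further step of this class in hand, the estimate of the reaction energy at B3LYP-D3(BJ)/def2-TZVP is the value at B3LYP-D3(BJ)/def2-SVP less 5.3 kcal/mol, with a margin of 1.0 kcal/mol, that span's farthest reach from its median; it is the shift's spread that the margin measures: how near either level comes to the true value is another matter. Applied to this step, the rule turns 26.3 kcal/mol into 21.0 kcal/mol (less 5.3 kcal/mol), against 21.9 kcal/mol at B3LYP-D3(BJ)/def2-TZVP; the two values lie 0.9 kcal/mol apart, inside the margin; since the margin is the span's longer side, a step beyond the end nearer the median can still lie inside it.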